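The structures come first: `CO[C:9](=[S:5])[O:3][c:2]1ccc(Cl)cc1>>CO[C:9]([S:5][c:2]1ccc(Cl)cc1)=[O:3]`. In the reactant, `CO[C:9](=[S:5])[O:3][c:2]1ccc(Cl)cc1`, C9 is a thiocarbonyl carbon with three neighbours: S5 through a double bond, O3 through a single bond, and the oxygen of a methoxy group through a single bond. O3 has two neighbours, C9 and C2, and it bridges that carbon to a benzene ring. C2 is the ring carbon that bears O3, and each of its two ring neighbours carries a hydrogen. The ring's one further substituent is a chlorine atom, para to C2. S5 is terminal, with C9 as its one neighbour. As drawn, from left to right, this step is a 1,3 shift of an aryl group from oxygen to sulfur in O-aryl thiono compounds. One molecule stands on each side of the arrow, and the two are isomers. The bond C2-O3 breaks and the bond C2-S5 forms, so the ring carbon exchanges oxygen for sulfur as its partner. O3-C9 rises to a double bond, and C9-S5 drops to a single bond. New in the product, `CO[C:9](=[O:3])[S:5][c:2]1ccc(Cl)cc1`, are the carbonyl group at C9, with O3 as its terminal oxygen, and the sulfur bridge: S5 now bears C9 and C2. In this class one molecule passes through the saddle point; its barriers here are measured from the reactant at its lowest located minimum, at B3LYP-D3(BJ)/def2-SVP, on that level's own geometries and harmonic frequencies, the gas ideal at 1 atm, 298.15 K. To reach a free energy of activation the electronic barrier is corrected for zero-point energy, for thermal enthalpy and, through minus the temperature times its change, for entropy. This step's barrier goes from 44.1 kcal/mol in electronic energy to 43.6 kcal/mol in free energy: by -0.5 kcal/mol. Four in five of 253 counted steps of the class show a correction from -1.8 kcal/mol to -0.4 kcal/mol, median -1.1 kcal/mol; this step's correction lies inside that range. The electronic barrier of a further step, lowered by 1.1 kcal/mol, estimates the barrier in free energy; the margin, 0.7 kcal/mol, was enough for at least four in five counted steps. 44.1 kcal/mol less 1.1 kcal/mol leaves 43.0 kcal/mol; computed: 43.6 kcal/mol; the gap, 0.6 kcal/mol, lies inside the margin.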